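How high is the barrier for this ring to lose carbon monoxide, and does the number depend on the level of theory?

Let's start with the drawing, `C[Si](C)(C)[C:9]1=[CH:5][CH2:2][C:8](=[O:3])[CH2:4]1`, a five-membered ring. The carbonyl carbon C8 carries O3 and has a methylene group on each side, C2 and C4. The trimethylsilyl group sits on C9, which is joined to C4 and double-bonded to C5.

Now compare the two sides of the reaction. C2-C8 breaks and C4-C8 breaks, so C8 leaves the ring with O3 as carbon monoxide, `[C-:8]#[O+:3]`. C8-O3 is drawn double in the ring and triple in the small molecule. In the remaining chain, C2-C5 rises to a double bond, C9-C4 rises to a double bond and C5-C9 drops to a single bond. That gives the diene `[CH2:2]=[CH:5][C:9](=[CH2:4])[Si](C)(C)C`, with the trimethylsilyl group still on C9.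

The saddle point and the minima on both sides were optimised at B3LYP-D3(BJ)/def2-SVP, and every other level here is a single point on those geometries. So two questions are open: how high is the saddle point, and how far does the number differ from level to level?

Barriers are counted from the reactant at its lowest located minimum; unless something else is named they are given in electronic energy, in the gas phase, at B3LYP-D3(BJ)/def2-SVP. The calculation arrives at a barrier of 53.4 kcal/mol in electronic energy above the reactant at its lowest located minimum at B3LYP-D3(BJ)/def2-SVP in the gas phase. For the whole reaction there is a reaction energy of 31.0 kcal/mol in electronic energy between the separate, relaxed molecules of the two sides at B3LYP-D3(BJ)/def2-SVP in the gas phase.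

Next comes the same functional with its dispersion term removed. That single point yields a barrier of 55.0 kcal/mol in electronic energy above the reactant at its lowest located minimum at B3LYP/def2-SVP//B3LYP-D3(BJ)/def2-SVP in the gas phase. The reaction has a reaction energy of 28.7 kcal/mol in electronic energy between the separate, relaxed molecules of the two sides at B3LYP/def2-SVP//B3LYP-D3(BJ)/def2-SVP in the gas phase. Put as a shift, at B3LYP-D3(BJ)/def2-SVP, in electronic energy, the D3(BJ) dispersion term lowers the barrier, counted from the reactant at its lowest located minimum, by 1.6 kcal/mol.

Now we change the functional and keep the basis set. This single point yields a barrier of 62.0 kcal/mol in electronic energy above the reactant at its lowest located minimum at ωB97X-D/def2-SVP//B3LYP-D3(BJ)/def2-SVP in the gas phase. Beside it stands a reaction energy of 35.7 kcal/mol in electronic energy between the separate, relaxed molecules of the two sides at ωB97X-D/def2-SVP//B3LYP-D3(BJ)/def2-SVP in the gas phase. As for the shift, in electronic energy in the gas phase, the change from B3LYP-D3(BJ)/def2-SVP to ωB97X-D/def2-SVP//B3LYP-D3(BJ)/def2-SVP raises the barrier, counted from the reactant at its lowest located minimum, by 8.6 kcal/mol.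

Finally, we keep that functional and change the basis set. The calculation now comes to a barrier of 58.4 kcal/mol in electronic energy above the reactant at its lowest located minimum at ωB97X-D/def2-TZVP//B3LYP-D3(BJ)/def2-SVP in the gas phase. The reaction has a reaction energy of 29.8 kcal/mol in electronic energy between the separate, relaxed molecules of the two sides at ωB97X-D/def2-TZVP//B3LYP-D3(BJ)/def2-SVP in the gas phase. Measured against the geometry's own level, in electronic energy in the gas phase, the change from B3LYP-D3(BJ)/def2-SVP to ωB97X-D/def2-TZVP//B3LYP-D3(BJ)/def2-SVP raises the barrier, counted from the reactant at its lowest located minimum, by 5.1 kcal/mol.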